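`C[BH-:7](C)[N+:1](C1OCCO1)=[CH2:5]`

Two bonds are at stake: H7-C5 must be made and B7-H7 must be broken, as drawn in `C[BH-:7](C)[N+:1](C1OCCO1)=[CH2:5]>>C[B:7](C)[N:1](C1OCCO1)[CH3:5]`. As drawn, from left to right, this step is a hydride shift from boron to carbon in the Lewis adduct of a borane and an imine. The step starts from the Lewis adduct of the borane and the imine, and the B-N bond stays; this calculation treats that adduct alone, in the gas phase.

Read the two sides with care. On the left, B7 holds two methyl groups and H7 and carries the formal minus charge. N1 carries the formal plus charge and a double bond to C5, and it also holds the carbon between the two oxygens of a five-membered ring. On the right, the former H7 is bonded to C5, both formal charges are gone, and C5-N1 drops to a single bond. B7 and C5 are both bonded to N1, so the hydrogen travels between two neighbours of one atom.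

What has to be known? How high is the saddle point, what separates the two ends, and how far do those numbers differ from level to level? The saddle point and the minima on both sides were optimised at B3LYP-D3(BJ)/def2-SVP, and every other level here is a single point on those geometries.

A barrier needs a zero: barriers are counted from the reactant at its lowest located minimum; unless something else is named they are given in electronic energy, in the gas phase, at B3LYP-D3(BJ)/def2-SVP. The calculation arrives at a barrier in electronic energy above the reactant at its lowest located minimum at B3LYP-D3(BJ)/def2-SVP in the gas phase that comes to 24.8 kcal/mol. Between the two ends lies a reaction energy of -40.2 kcal/mol in electronic energy between the separate, relaxed molecules of the two sides at B3LYP-D3(BJ)/def2-SVP in the gas phase.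

Do these numbers belong to this one level alone? A sceptic asks for the others, one functional after another, one basis set after another. On those geometries, a single point that keeps the functional and exchanges the basis set yields a barrier in electronic energy above the reactant at its lowest located minimum at B3LYP-D3(BJ)/6-31G(d)//B3LYP-D3(BJ)/def2-SVP in the gas phase that comes to 25.1 kcal/mol. For the two ends it yields a reaction energy of -39.2 kcal/mol in electronic energy between the separate, relaxed molecules of the two sides at B3LYP-D3(BJ)/6-31G(d)//B3LYP-D3(BJ)/def2-SVP in the gas phase. Set against B3LYP-D3(BJ)/def2-SVP, B3LYP-D3(BJ)/6-31G(d)//B3LYP-D3(BJ)/def2-SVP moves the barrier, counted from the reactant at its lowest located minimum, by 0.3 kcal/mol, which counts as about the same, both in electronic energy in the gas phase.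

What of the remaining basis set on this functional? On those geometries the calculation comes out with a barrier in electronic energy above the reactant at its lowest located minimum at B3LYP-D3(BJ)/def2-TZVP//B3LYP-D3(BJ)/def2-SVP in the gas phase that comes to 24.5 kcal/mol. The two ends are separated by a reaction energy of -39.5 kcal/mol in electronic energy between the separate, relaxed molecules of the two sides at B3LYP-D3(BJ)/def2-TZVP//B3LYP-D3(BJ)/def2-SVP in the gas phase. Set against B3LYP-D3(BJ)/def2-SVP, B3LYP-D3(BJ)/def2-TZVP//B3LYP-D3(BJ)/def2-SVP moves the barrier, counted from the reactant at its lowest located minimum, by 0.3 kcal/mol, which counts as about the same, both in electronic energy in the gas phase.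

Now another functional, starting from M06-2X/6-31G(d): what does the saddle point cost there? The answer is a barrier in electronic energy above the reactant at its lowest located minimum at M06-2X/6-31G(d)//B3LYP-D3(BJ)/def2-SVP in the gas phase that comes to 26.1 kcal/mol. Beside it stands a reaction energy of -39.9 kcal/mol in electronic energy between the separate, relaxed molecules of the two sides at M06-2X/6-31G(d)//B3LYP-D3(BJ)/def2-SVP in the gas phase. Set against B3LYP-D3(BJ)/def2-SVP, M06-2X/6-31G(d)//B3LYP-D3(BJ)/def2-SVP raises the barrier, counted from the reactant at its lowest located minimum, by 1.3 kcal/mol, both in electronic energy in the gas phase.

And with M06-2X/def2-TZVP? On the same geometries the saddle point brings a barrier in electronic energy above the reactant at its lowest located minimum at M06-2X/def2-TZVP//B3LYP-D3(BJ)/def2-SVP in the gas phase that comes to 25.1 kcal/mol. For the ends it brings a reaction energy of -40.4 kcal/mol in electronic energy between the separate, relaxed molecules of the two sides at M06-2X/def2-TZVP//B3LYP-D3(BJ)/def2-SVP in the gas phase. Set against B3LYP-D3(BJ)/def2-SVP, M06-2X/def2-TZVP//B3LYP-D3(BJ)/def2-SVP moves the barrier, counted from the reactant at its lowest located minimum, by 0.3 kcal/mol, which counts as about the same, both in electronic energy in the gas phase.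

One level remains to be asked, ωB97X-D/def2-TZVP. The saddle point there has a barrier in electronic energy above the reactant at its lowest located minimum at ωB97X-D/def2-TZVP//B3LYP-D3(BJ)/def2-SVP in the gas phase that comes to 24.7 kcal/mol. The ends show a reaction energy of -41.4 kcal/mol in electronic energy between the separate, relaxed molecules of the two sides at ωB97X-D/def2-TZVP//B3LYP-D3(BJ)/def2-SVP in the gas phase. Set against B3LYP-D3(BJ)/def2-SVP, ωB97X-D/def2-TZVP//B3LYP-D3(BJ)/def2-SVP moves the barrier, counted from the reactant at its lowest located minimum, by 0.1 kcal/mol, which counts as about the same, both in electronic energy in the gas phase.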